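Student: When somebody quotes "the barrier" of this rearrangement, which number is meant, and how high is it?

Tutor: Let us read the structures before any number. The reactant is `CCO[C@H:6]([CH:2]=[CH2:1])[O:4][C:8](OC)=[CH2:5]`. C6 carries an ethoxy group, a hydrogen, the vinyl group made of C2 and C1, and the oxygen O4. That oxygen is joined to C8, which bears a methoxy group and the terminal methylene C5. The product is `CCO/[CH:6]=[CH:2]\[CH2:1][CH2:5][C:8](OC)=[O:4]`. Going from one drawing to the other, C5-C1 forms and O4-C6 breaks. C8-O4 rises to a double bond, and C6-C2 rises to a double bond as well. C5-C8 drops to a single bond, and C2-C1 drops to a single bond. At the transition state the reacting atoms make a ring of six atoms, in the boat shape.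

What would one expect from the drawings alone? The forecaster reasoned that the ethoxy group on C6 should steady positive character there while the bond to oxygen stretches. It thought that the methoxy group on C8 should push electron density toward C5. Both effects were expected to ease the climb compared with an unsubstituted relative. The forecaster argued that the boat should cost extra against a chair, so its guess for the barrier was set upward. For the reaction energy, the forecaster reasoned that an ester carbonyl and a new carbon-carbon bond should repay the bonds given up, and it expected a clearly favourable balance.

Now a convention is needed: the level is ωB97M-V/def2-TZVP//B3LYP-D3(BJ)/def2-SVP in the gas phase and the energies are given in electronic energy, unless something else is named; a barrier is counted from the reactant at its lowest located minimum. For the saddle point the calculation finds a barrier of 23.2 kcal/mol in electronic energy above the reactant at its lowest located minimum at ωB97M-V/def2-TZVP//B3LYP-D3(BJ)/def2-SVP in the gas phase. On the height of the climb, the blind forecast of 28.0 kcal/mol for the barrier in electronic energy above the reactant at its lowest located minimum at ωB97M-V/def2-TZVP//B3LYP-D3(BJ)/def2-SVP in the gas phase was 4.8 kcal/mol too high. The two sides of the reaction are separated by a reaction energy in electronic energy between the separate, relaxed molecules of the two sides at ωB97M-V/def2-TZVP//B3LYP-D3(BJ)/def2-SVP in the gas phase that comes to -34.1 kcal/mol. The blind forecast of -24.0 kcal/mol for the reaction energy in electronic energy between the separate, relaxed molecules of the two sides at ωB97M-V/def2-TZVP//B3LYP-D3(BJ)/def2-SVP in the gas phase was 10.1 kcal/mol too high.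

Next, the starting point of the count. Following the path back from the saddle point leads to a minimum of its own, and from there one obtains a barrier of 21.0 kcal/mol in electronic energy above the minimum at the reactant end of the path at ωB97M-V/def2-TZVP//B3LYP-D3(BJ)/def2-SVP in the gas phase.

Then the level of theory: keeping the structures of the saddle point and of the minima on both sides as B3LYP-D3(BJ)/def2-SVP gave them, the barrier in electronic energy above the reactant at its lowest located minimum in the gas phase is 16.2 kcal/mol at B3LYP-D3(BJ)/def2-SVP, 15.4 kcal/mol at B3LYP-D3(BJ)/6-31G(d), 19.4 kcal/mol at PBE0-D3(BJ)/def2-TZVP, 21.6 kcal/mol at ωB97X-D/6-311+G(d,p) and 23.2 kcal/mol at ωB97M-V/def2-TZVP. Against the level of the geometry, going from B3LYP-D3(BJ)/def2-SVP to PBE0-D3(BJ)/def2-TZVP//B3LYP-D3(BJ)/def2-SVP, in electronic energy in the gas phase, raises the barrier, counted from the reactant at its lowest located minimum, by 3.3 kcal/mol. Likewise, going from B3LYP-D3(BJ)/def2-SVP to ωB97X-D/6-311+G(d,p)//B3LYP-D3(BJ)/def2-SVP, in electronic energy in the gas phase, raises the barrier, counted from the reactant at its lowest located minimum, by 5.5 kcal/mol.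

The medium comes at the end. For acetonitrile, going from the gas phase to the SMD (solvation model based on density) continuum model of acetonitrile at B3LYP-D3(BJ)/def2-SVP, in electronic energy, moves the barrier, counted from the reactant at its lowest located minimum, by 0.7 kcal/mol, which counts as about the same. For toluene, going from the gas phase to the SMD (solvation model based on density) continuum model of toluene at B3LYP-D3(BJ)/def2-SVP, in electronic energy, moves the barrier, counted from the reactant at its lowest located minimum, by 0.4 kcal/mol, which counts as about the same.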